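`C[C:7]#[N+:8][O-:1].COc1ccc(C[C:9]#[CH:4])cc1>>COc1ccc(C[c:9]2[o:1][n:8][c:7](C)[cH:4]2)cc1`

`[CH:7]#[N+:8][O-:1].COc1ccc(C[C:9]#[CH:4])cc1>>COc1ccc(C[c:9]2[o:1][n:8][cH:7][cH:4]2)cc1`

Read from left to right, both reactions drawn here are of one class: each is a 1,3-dipolar cycloaddition of a nitrile oxide to an alkyne.

What stays the same in both: the alkyne. In the methyl member and the hydrogen member alike, it is a terminal alkyne, `[CH:4]#[C:9]Cc1ccc(OC)cc1`. C4 carries a hydrogen and C9 carries a methylene, which links it to a benzene ring with a methoxy group para to that link. The other molecule is a nitrile oxide in both, with the chain C7, N8, O1. C7-N8 is drawn as a triple bond, N8 has the formal positive charge and O1 the formal negative charge.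

Bonds, for both reactions: two form, C7-C4 and O1-C9. Nothing breaks as drawn, and no atom leaves either molecule. C7-N8 and C4-C9 are triple bonds on the left and bonds of the new ring on the right.

The one change is the group on C7: a methyl group in the methyl member, a hydrogen in the hydrogen member. The new bond to C4 forms at C7. The varied group sits directly on this atom.

Each product is an isoxazole, a ring of five atoms running O1, N8, C7, C4, C9, with the methoxybenzyl group on C9. The methyl member gives `COc1ccc(Cc2cc(C)no2)cc1`, and the hydrogen member gives `COc1ccc(Cc2ccno2)cc1`.

Which barrier is the lower is said only for gaps over 1.0 kcal/mol; both kinds of energy are computed on one set of geometries, optimised at B3LYP-D3(BJ)/def2-SVP, with the harmonic frequencies from there; the numbers compared are barriers at B3LYP-D3(BJ)/def2-SVP in the gas phase; for either member a barrier is the height above the separated molecules; a zero-point-corrected energy holds the electronic energy and the zero-point energy of the harmonic vibrations.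

In electronic energy, the methyl member has a barrier of 10.6 kcal/mol and the hydrogen member one of 11.1 kcal/mol: the two lie 0.5 kcal/mol apart, too close to call.

The methyl member's barrier stands at 11.0 kcal/mol and the hydrogen member's at 12.1 kcal/mol in the zero-point-corrected energy; the methyl member's is the lower by 1.1 kcal/mol.

With the change of the kind of energy the methyl member's barrier moves by +0.4 kcal/mol and the hydrogen member's by +1.0 kcal/mol; taken as the hydrogen member's barrier less the methyl member's, the gap is +0.5 kcal/mol in electronic energy and +1.1 kcal/mol in the zero-point-corrected energy, a move of 0.6 kcal/mol.

Across 101 counted pairs of 82 reactions in this class, the same change of the kind of energy moves a barrier by 0.6 kcal/mol in the median and a pair's gap by 0.2 kcal/mol, sizes without sign; eight of ten gaps move by 0.4 kcal/mol or less; where the gap is called in electronic energy, in 51 pairs, the order holds in the zero-point-corrected energy in 49, turns in none and is too close to call in 2; this pair is among those counted.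

As for a further pair of this class, the estimate of the gap in the zero-point-corrected energy is the gap in electronic energy, to within 0.4 kcal/mol in eight cases of ten; a single barrier is another matter: its median move, 0.6 kcal/mol, is at least twice the gap's, 0.2 kcal/mol; these numbers are on the change of the kind of energy alone, not on how true the harmonic treatment is.

Worked on this pair: a move of 0.6 kcal/mol, beyond the allowance of 0.4 kcal/mol; and an order that cannot be called in electronic energy is called in the zero-point-corrected energy: the lower barrier is the methyl member's.

How often such an estimate holds was counted on some computed cases of the class; for further cases it may hold less often.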